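What could the forecaster see? Only the two drawn molecules, the product, and the bonds that change. No energy, no length, no charge. I start from the same place.

I name the players before anything else: partner A is `[O-:4][N+:8]#[C:2]C(F)(F)F`, which bears C2, O4 and N8, and partner B is `CC(=O)/[CH:5]=[CH:1]/C(F)(F)F`, which bears C1 and C5. The product is `CC(=O)[C@@H:5]1[O:4][N:8]=[C:2](C(F)(F)F)[C@H:1]1C(F)(F)F`. I read the drawing. C2 carries a trifluoromethyl group. C1 carries another one. C5 carries the acetyl group. C2-C1 forms and O4-C5 forms, so a ring closes. The reacting atoms are C2, N8, O4, C5 and C1, a ring of five at the saddle point. That is all the drawing tells me.

Now the forecaster's line of thought. The forecaster reasoned that no bond breaks outright, so the barrier should come from bending both molecules toward the ring and from how their frontier orbitals pair up. It thought both molecules poor in electrons, and it expected weak orbital mixing in either direction. The barrier should then lie above that of a plain alkene with the same kind of dipole. The forecaster assumed that counting from the complex would add a further penalty. It reasoned that the s-cis acetyl group would place its oxygen near the incoming dipole, which should add a bit on top. On the lengths, the forecaster judged the carbon end of the dipole the more reactive terminus and thought C1 easy to reach. It expected the carbon-carbon contact to be the shorter of the two at the saddle point. The oxygen was mistakenly thought to be the poorer nucleophile, though in a nitrile oxide it is the nucleophilic end, and on that mistaken premise the contact to C5 should stay longer. With an unequal approach of two such molecules, the forecaster pictured a central transition state.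

Now I let the calculation speak, geometry to begin with. The optimised saddle point has C2-C1 measuring 2.19 Å at the transition state. On this carbon-carbon contact, the forecast of 2.15 Å for C2-C1 was 0.04 Å too short, which counts as a hit. Next I look across the ring and find O4-C5 measuring 2.40 Å. The forecast of 2.40 Å for O4-C5 was exactly right, which counts as a hit. For scale I note the finished ring, with C2-C1 measuring 1.51 Å at the product end of the path and O4-C5 measuring 1.45 Å.

Then the climb. A convention comes in here: energies are given in free energy (harmonic, 1 M) at ωB97M-V/def2-TZVP//B3LYP-D3(BJ)/def2-SVP in the gas phase, unless something else is named, and a barrier is counted from the complex of the two partners. I turn to the electronic part, where the 15.6 kcal/mol of electronic energy to distort partner A, the 4.8 kcal/mol of electronic energy to distort partner B and the electronic interaction energy of -17.5 kcal/mol between them add up to the barrier of 2.9 kcal/mol in electronic energy above the separated molecules at B3LYP-D3(BJ)/def2-SVP in the gas phase. The quantity that was asked for is another one, and the calculation gives a 17.3 kcal/mol barrier in free energy (harmonic, 1 M) above the complex of the two partners at ωB97M-V/def2-TZVP//B3LYP-D3(BJ)/def2-SVP in the gas phase. As to that height, the blind forecast of 24.0 kcal/mol for the barrier in free energy (harmonic, 1 M) above the complex of the two partners at ωB97M-V/def2-TZVP//B3LYP-D3(BJ)/def2-SVP in the gas phase was 6.7 kcal/mol too high. Beyond the saddle point lies a reaction energy of -42.0 kcal/mol in free energy (harmonic, 1 M) between the minima at the two ends of the path at ωB97M-V/def2-TZVP//B3LYP-D3(BJ)/def2-SVP in the gas phase.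

How far along does the saddle point sit? I need bond orders for that question, and the bond orders are of Wiberg's kind, in the IAO basis and the charges are IAO charges, at B3LYP-D3(BJ)/def2-SVP. In the computed structure C2-C1 has made 30% of its change in bond order at the transition state, and O4-C5 has made 20% of its change in bond order. I also note that on average the two forming bonds stand at 25% of their change in bond order. Regarding the place of the saddle point on the path, the blind forecast that the transition state would be central does not hold: the saddle point is early.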